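Note to self: one ring opening, two members, one group swapped.

Start from the drawing: `C[C:8]1(C)[CH:1]=[CH:2][CH:5]=[C:4](c2ccccc2F)[S:3]1>>C[C:8](C)=[CH:1]/[CH:2]=[CH:5]\[C:4](c1ccccc1F)=[S:3]`. The ring in `C[C:8]1(C)[CH:1]=[CH:2][CH:5]=[C:4](c2ccccc2F)[S:3]1` has six atoms, one of them sulfur. C8 is bonded to S3 and carries two methyl groups. S3-C8 breaks, and the ring opens to a chain. Along that chain S3-C4 rises to a double bond, C8-C1 rises to a double bond and C2-C5 rises to a double bond, while C1-C2 drops to a single bond and C5-C4 drops to a single bond.

The swapped group sits on C4: 2-fluorophenyl here, ethoxy in `CCO[C:4]1=[CH:5][CH:2]=[CH:1][C:8](C)(C)[S:3]1`. C4 loses no bond and gains none as drawn. It is bonded to S3, an atom that loses a bond, which puts the group next to the breaking bond and one atom away from it. C1, C2 and C5 each carry one hydrogen in both members, and C8 is the same in both.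

Open questions. What does trading one group for the other do to the barrier? How far has S3-C8 come at each transition state? Where does each step end?

For the energies, what follows is electronic energy at ωB97M-V/def2-TZVP on geometries from B3LYP-D3(BJ)/def2-SVP in the gas phase wherever nothing else is named, with each barrier counted from the reactant at its lowest located minimum. In the calculation, from the ethoxy member to the 2-fluorophenyl member the barrier in electronic energy above the reactant at its lowest located minimum at ωB97M-V/def2-TZVP//B3LYP-D3(BJ)/def2-SVP in the gas phase goes up by 6.9 kcal/mol, from 25.4 kcal/mol to 32.3 kcal/mol.

Now the two transition states, side by side. The bond orders are of Wiberg's kind, in the IAO basis, at B3LYP-D3(BJ)/def2-SVP. The transition state is late in both members. The bond to ask about is the breaking one, S3-C8, right beside the atom that holds C4 in the ring. The share of its change in bond order that S3-C8 has made at the transition state of the 2-fluorophenyl member, 75%, is larger than that at the transition state of the ethoxy member, 60%.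

Next, the end of the path: the open chain, with S3-C4 drawn double in both members. As computed, the reaction energy in electronic energy between the separate, relaxed molecules of the two sides at ωB97M-V/def2-TZVP//B3LYP-D3(BJ)/def2-SVP in the gas phase for the 2-fluorophenyl member, 20.1 kcal/mol, is higher than that for the ethoxy member, 5.5 kcal/mol.

For a second view of the two barriers, the barrier in electronic energy above the reactant at its lowest located minimum at B3LYP-D3(BJ)/def2-SVP in the gas phase for the ethoxy member, 16.4 kcal/mol, is lower than that for the 2-fluorophenyl member, 24.8 kcal/mol.

And the share of S3-C8 at the transition state, does it go along with the barrier here?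

In this pair the lower barrier in electronic energy above the reactant at its lowest located minimum at ωB97M-V/def2-TZVP//B3LYP-D3(BJ)/def2-SVP in the gas phase goes with the smaller share of its change in bond order that S3-C8 has made at the transition state.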